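`CC[CH:5]=[N+:4]=[N-:7].C1COC([C:2]#[N:1])O1`

I read the structures first. One molecule has a chain of C5, N4 and N7, and C5 carries an ethyl group and one hydrogen. The other molecule has C2 triple-bonded to N1. C2 sits on a ring carbon that stands between two oxygens of a five-membered ring. Here is the step as drawn: `CC[CH:5]=[N+:4]=[N-:7].C1COC([C:2]#[N:1])O1>>CC[C@H:5]1[N:4]=[N:7][N:1]=[C:2]1C1OCCO1`

As drawn, from left to right, this step is a 1,3-dipolar cycloaddition of a diazo compound to a cyano group.

I go through the changes one at a time. Two bonds form, C5-C2 and N7-N1. C5-N4 drops to a single bond. C2-N1 is drawn triple on the left and double on the right. The product has a new five-membered ring of C5, N4, N7, N1 and C2, with the ethyl group on C5 and the oxygen ring on C2.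

At the saddle point the reacting atoms form a ring of five atoms. That saddle point and the minima on both sides were optimised at B3LYP-D3(BJ)/def2-SVP. Every other level here is a single point on those geometries. The level is B3LYP-D3(BJ)/def2-SVP in the gas phase, the energies are given in electronic energy and a barrier is counted from the separated molecules, unless something else is named.

I have three questions now. How high is the barrier at each level? What does each change of level do to it? What reaction energy goes with each level?

I take the shifts before any barrier. I start with the dispersion term: at B3LYP-D3(BJ)/def2-SVP, in electronic energy, the D3(BJ) dispersion term lowers the barrier, counted from the separated molecules, by 6.7 kcal/mol. Now the basis set changes, and with B3LYP-D3(BJ)/def2-SVP as the reference, B3LYP-D3(BJ)/6-31G(d)//B3LYP-D3(BJ)/def2-SVP gives a barrier, counted from the separated molecules, that is 1.2 kcal/mol lower, in electronic energy in the gas phase. Three levels remain, and I take them one basis set after another. For the first of the three, with B3LYP-D3(BJ)/def2-SVP as the reference, M06-2X/6-31G(d)//B3LYP-D3(BJ)/def2-SVP gives a barrier, counted from the separated molecules, that is 2.0 kcal/mol higher, in electronic energy in the gas phase. For the second, with B3LYP-D3(BJ)/def2-SVP as the reference, M06-2X/6-311+G(d,p)//B3LYP-D3(BJ)/def2-SVP gives a barrier, counted from the separated molecules, that is 3.3 kcal/mol higher, in electronic energy in the gas phase. For the third, with B3LYP-D3(BJ)/def2-SVP as the reference, M06-2X/def2-TZVP//B3LYP-D3(BJ)/def2-SVP gives a barrier, counted from the separated molecules, that is 5.9 kcal/mol higher, in electronic energy in the gas phase.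

Now I write down the barriers themselves, in the same order. The reference is a 10.0 kcal/mol barrier above the separated molecules, in electronic energy at B3LYP-D3(BJ)/def2-SVP in the gas phase. Next stands a 16.7 kcal/mol barrier above the separated molecules, in electronic energy at B3LYP/def2-SVP//B3LYP-D3(BJ)/def2-SVP in the gas phase. Then comes an 8.8 kcal/mol barrier above the separated molecules, in electronic energy at B3LYP-D3(BJ)/6-31G(d)//B3LYP-D3(BJ)/def2-SVP in the gas phase. The calculation continues with a 12.0 kcal/mol barrier above the separated molecules, in electronic energy at M06-2X/6-31G(d)//B3LYP-D3(BJ)/def2-SVP in the gas phase. I note a 13.3 kcal/mol barrier above the separated molecules, in electronic energy at M06-2X/6-311+G(d,p)//B3LYP-D3(BJ)/def2-SVP in the gas phase. Finally there is a 15.9 kcal/mol barrier above the separated molecules, in electronic energy at M06-2X/def2-TZVP//B3LYP-D3(BJ)/def2-SVP in the gas phase.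

That leaves the other end of the step, and I keep the same order. The reference comes with a reaction energy of -18.6 kcal/mol between the separate, relaxed molecules of the two sides, in electronic energy at B3LYP-D3(BJ)/def2-SVP in the gas phase. Next I have a reaction energy of -10.8 kcal/mol between the separate, relaxed molecules of the two sides, in electronic energy at B3LYP/def2-SVP//B3LYP-D3(BJ)/def2-SVP in the gas phase. Then stands a reaction energy of -21.3 kcal/mol between the separate, relaxed molecules of the two sides, in electronic energy at B3LYP-D3(BJ)/6-31G(d)//B3LYP-D3(BJ)/def2-SVP in the gas phase. I move on to a reaction energy of -23.2 kcal/mol between the separate, relaxed molecules of the two sides, in electronic energy at M06-2X/6-31G(d)//B3LYP-D3(BJ)/def2-SVP in the gas phase. After it comes a reaction energy of -18.8 kcal/mol between the separate, relaxed molecules of the two sides, in electronic energy at M06-2X/6-311+G(d,p)//B3LYP-D3(BJ)/def2-SVP in the gas phase. I close with a reaction energy of -16.5 kcal/mol between the separate, relaxed molecules of the two sides, in electronic energy at M06-2X/def2-TZVP//B3LYP-D3(BJ)/def2-SVP in the gas phase.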